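`C[c:6]1o[c:2](C)[cH:7][cH:1]1.COC[CH:3]=[S:5]`

One group changes, and it sits on C3: a methoxymethyl group in one reaction, a cyclopropyl group in the other. The methoxymethyl member runs as `C[c:6]1o[c:2](C)[cH:7][cH:1]1.COC[CH:3]=[S:5]>>COC[C@@H:3]1[C@:6]2(C)O[C@@:2](C)([CH:7]=[CH:1]2)[S:5]1`, and the cyclopropyl member as `C[c:6]1o[c:2](C)[cH:7][cH:1]1.C1CC1[CH:3]=[S:5]>>C[C@@:6]12O[C@@:2](C)([CH:7]=[CH:1]1)[S:5][C@@H:3]2C1CC1`. Both start from the same diene, `C[c:6]1[cH:1][cH:7][c:2](C)o1`, and the partner in each brings a C3-S5 double bond. Read off the drawings, C6-C3 forms and C2-S5 forms in the same step. C3-S5 drops to a single bond, C6-C1 and C7-C2 drop to single bonds, and C1-C7 rises to a double bond. The products are `COC[C@H:3]1[S:5][C@:2]2(C)[CH:7]=[CH:1][C@@:6]1(C)O2` and `C[C@:6]12[CH:1]=[CH:7][C@:2](C)(O1)[S:5][C@@H:3]2C1CC1`. C3 is an atom that gains a bond, and the varied group stands directly on it.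

What does swapping that group do to the barrier, what does it do at the reacting atoms, and where does each reaction end?

For the energies, unless something else is named, barriers are counted from the separated molecules and given in electronic energy, in the gas phase, at ωB97M-V/def2-TZVP//B3LYP-D3(BJ)/def2-SVP. In the calculation, going from the methoxymethyl member to the cyclopropyl member raises the barrier in electronic energy above the separated molecules at ωB97M-V/def2-TZVP//B3LYP-D3(BJ)/def2-SVP in the gas phase by 2.7 kcal/mol, from 7.7 kcal/mol to 10.4 kcal/mol.

Now each member's transition state, read from the atom that carries the changed group. The charges are IAO charges and the bond orders are of Wiberg's kind, in the IAO basis, at B3LYP-D3(BJ)/def2-SVP. Each transition state has its reacting atoms in a ring of six, and each is exo. What charge does C3 carry at that point? In the optimised structures, the charge on C3 at the transition state of the methoxymethyl member, -0.25 e, is more negative than that at the transition state of the cyclopropyl member, -0.22 e.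

Then the two new bonds, C6-C3 and then C2-S5: how far has each come, what charge stands on C6, C2 and S5, and how evenly do the bonds change? The two members are about the same in the mean share of their change in bond order that the two forming bonds have made, the charge on C6, the charge on C2, the charge on S5 and the synchronicity, all at the transition state. As for where the saddle point stands along the path, the transition state is central in both members.

The step's end comes next, with the ring closed and the new bonds in place: the reaction energy in electronic energy between the separate, relaxed molecules of the two sides at ωB97M-V/def2-TZVP//B3LYP-D3(BJ)/def2-SVP in the gas phase for the cyclopropyl member, -13.4 kcal/mol, is higher than that for the methoxymethyl member, -17.7 kcal/mol. Back to the barriers for a second reading: the barrier in electronic energy above the separated molecules at B3LYP-D3(BJ)/def2-SVP in the gas phase for the cyclopropyl member, 7.5 kcal/mol, is higher than that for the methoxymethyl member, 3.3 kcal/mol.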